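Look at what is drawn, and start with the atoms that will react. In `C=C[C:3]#[N+:9][O-:6]` the chain runs C3, N9, O6: C3 carries the vinyl group, and O6 at the other end carries no group at all. In `C[C:4]1=[CH:1]C1` the double bond C4-C1 sits in a ring of three atoms: C4 carries the methyl group, C1 carries a hydrogen, and the third ring atom is a methylene carbon.

What has to happen here? The two ends of the chain, C3 and O6, must each bond to one end of that double bond. How many ways can you do that? Two. Pair C3 with the methyl-bearing C4 and O6 with C1: C3-C4 forms, O6-C1 forms, and you have the methyl-bearing carbon at carbon path, `C=C[C:3]#[N+:9][O-:6].C[C:4]1=[CH:1]C1>>C=C[C:3]1=[N:9][O:6][C@@H:1]2C[C@:4]12C`. Now swap the partners: C3-C1 forms, O6-C4 forms, and you have the methyl-bearing carbon at oxygen path, `C=C[C:3]#[N+:9][O-:6].C[C:4]1=[CH:1]C1>>C=C[C:3]1=[N:9][O:6][C@:4]2(C)C[C@H:1]12`. On either path C4-C1 drops to a single bond, and C3-N9 drops from a triple to a double bond. In each product the ring of three atoms stays, fused to a new ring of five atoms, and the vinyl group stays on C3. The two products differ in what C4 is bonded to: C3 in one, O6 in the other. At the transition state of either path the reacting atoms form a ring of five atoms.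

Which pairing would a forecaster choose, with the structures alone to go on? The forecaster reasoned that the vinyl-bearing C3 would be the wide end of the chain and O6 the slender one. It expected the vinyl group and the methyl group to get in each other's way if C3 met C4. The forecaster argued that the methyl group would concentrate the occupied orbital of the double bond on C1, and that the accepting orbital of the chain would have its largest lobe on carbon. C4 should also be the carbon best able to carry partial positive character as O6 approaches. Both arguments would point the same way. The forecaster expected that the methyl-bearing carbon at oxygen path would have the lower barrier, and it guessed a size for the gap.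

One convention comes in here: what follows is electronic energy at ωB97M-V/def2-TZVP on geometries from B3LYP-D3(BJ)/def2-SVP in the gas phase wherever nothing else is named, with each barrier counted from the separated molecules. The blind forecast that the methyl-bearing carbon at oxygen path would have the lower barrier holds: the barrier in electronic energy above the separated molecules at ωB97M-V/def2-TZVP//B3LYP-D3(BJ)/def2-SVP in the gas phase on the methyl-bearing carbon at carbon path, 13.6 kcal/mol, is higher than that on the methyl-bearing carbon at oxygen path, 9.6 kcal/mol. As for the size of the gap, the blind forecast of 2.5 kcal/mol for the gap by which the methyl-bearing carbon at oxygen path would lie below the other, both barriers taken in electronic energy above the separated molecules at ωB97M-V/def2-TZVP//B3LYP-D3(BJ)/def2-SVP in the gas phase, came out 1.5 kcal/mol too small, which counts as a hit.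

Now walk each path to its saddle point, with one yardstick in hand: by bond order is meant the Wiberg bond order in the IAO basis, at B3LYP-D3(BJ)/def2-SVP. Take C3 meeting C4, where the optimised structure shows 2.31 Å for C3-C4 and 2.37 Å for O6-C1 at the transition state of the methyl-bearing carbon at carbon path. How far have those two bonds come? C3-C4 stands at 23% of its change in bond order, and O6-C1 stands at 19% of its change in bond order. Turn to C3 meeting C1, and you find 2.29 Å for C3-C1 and 2.47 Å for O6-C4 at the transition state of the methyl-bearing carbon at oxygen path. And in bond order? C3-C1 stands at 22% of its change in bond order, and O6-C4 stands at 16% of its change in bond order. Where does that put the two saddle points? The transition state is early in both paths.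

Now set the two paths side by side. The methyl-bearing carbon at oxygen path is favoured over the methyl-bearing carbon at carbon path, of the paths computed. In numbers, the barrier in electronic energy above the separated molecules at ωB97M-V/def2-TZVP//B3LYP-D3(BJ)/def2-SVP in the gas phase of the methyl-bearing carbon at oxygen path lies 4.0 kcal/mol below that of the methyl-bearing carbon at carbon path.

What about the products? The reaction energy in electronic energy between the separate, relaxed molecules of the two sides at ωB97M-V/def2-TZVP//B3LYP-D3(BJ)/def2-SVP in the gas phase on the methyl-bearing carbon at carbon path, -72.4 kcal/mol, is higher than that on the methyl-bearing carbon at oxygen path, -76.0 kcal/mol. One last comparison for you to weigh: the barrier in electronic energy above the separated molecules at B3LYP-D3(BJ)/def2-SVP in the gas phase on the methyl-bearing carbon at oxygen path, 5.5 kcal/mol, is lower than that on the methyl-bearing carbon at carbon path, 9.2 kcal/mol.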